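I start with the drawing: `CO/[CH:7]=[CH:8]/[CH:3]=[CH:1]/CCC[CH:9]=[CH2:4]>>CO[C@@H:7]1[CH2:4][C@H:9]2CCC[C@@H:1]2[CH:3]=[CH:8]1`. C7 carries a methoxy group through its oxygen. C7 is double-bonded to C8, and C3 is double-bonded to C1. C8 and C3 are joined by a single bond, so C7, C8, C3 and C1 form an unbroken run of four carbons. C1 also carries a chain of three methylene carbons. That chain ends at C9. C9 is double-bonded to C4, and C4 is a bare methylene end. So one molecule holds both reacting parts. The step drawn here, read from left to right, is an intramolecular Diels-Alder reaction.

Now I count the changes. Two bonds form: C1-C9 and C7-C4. C3-C8 rises to a double bond. C1-C3, C8-C7 and C9-C4 each drop to a single bond. The reactant has three carbon-carbon double bonds, the product one. The product has a six-membered ring and a five-membered ring, and the three-carbon chain sits in the five-membered ring. The two rings meet at C1-C9. C7 keeps its methoxy group, and C4 is now a ring methylene between C7 and C9.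

I want three things from the calculation: where the transition state lies, how high the barrier is, and what the two forming bonds look like on the way. I need the terms for that. The level is B3LYP-D3(BJ)/def2-SVP in the gas phase, the energies are given in electronic energy and a barrier is counted from the minimum at the reactant end of the path, unless something else is named. By bond order is meant the Wiberg bond order in the IAO basis, by charge the IAO charge.

Where does the transition state lie? 48% of the stretch of the path in which the bonds change lies before the transition state. How far have the two forming bonds come there? The two forming bonds have made 39% of their change in bond order at the transition state, on average: by that measure (under 40% early, over 60% late) it is early; where it lies on the way, in per cent of the stretch, is another measure. Along the path the bonds change in one stage. At the saddle point the ring fusion is trans.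

How high is the barrier? The climb comes out as a barrier that comes to 21.9 kcal/mol in electronic energy above the minimum at the reactant end of the path at B3LYP-D3(BJ)/def2-SVP in the gas phase. Beside it stands a barrier that comes to 26.0 kcal/mol in electronic energy above the minimum at the reactant end of the path at ωB97M-V/def2-TZVP//B3LYP-D3(BJ)/def2-SVP in the gas phase.

I look at C1-C9 and C7-C4 now. 49% of the way along the stretch of the path in which the bonds change, the electronic energy at B3LYP-D3(BJ)/def2-SVP in the gas phase lies 21.9 kcal/mol above the minimum at the reactant end of the path; C1-C9 measures 2.13 Å (bond order 0.42), C7-C4 measures 2.23 Å (0.39).

I keep my eyes on the same two bonds, C1-C9 and C7-C4. 96% of the way along that stretch, the energy lies at -12.2 kcal/mol; C1-C9 measures 1.63 Å (bond order 0.93), C7-C4 measures 1.73 Å (0.90).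

The path goes on beyond the point at 96% of that stretch: the energy there is still 16.5 kcal/mol above the minimum at the product end of the path. The calculation gives a -28.7 kcal/mol reaction energy in electronic energy between the minima at the two ends of the path at B3LYP-D3(BJ)/def2-SVP in the gas phase.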